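`C[B:8](C)[CH2:4][C:6](c1ccccc1F)=[O:2]`

The bond to be made is B8-O2 and the bond to be broken is B8-C4, in the reaction drawn as `C[B:8](C)[CH2:4][C:6](c1ccccc1F)=[O:2]>>C[B:8](C)[O:2][C:6](c1ccccc1F)=[CH2:4]`. As drawn, from left to right, this step is a 1,3-shift of boron from carbon to oxygen in an alpha-boryl ketone. The reactant is a ketone. Its carbonyl carbon, C6, has a double bond to O2, a single bond to the methylene carbon C4, and a single bond to a phenyl ring that carries a fluorine atom in the ortho position. C4 has four neighbours: two hydrogens, C6 and the boron atom B8. B8 has three neighbours, all of them carbon: C4 and the carbons of two methyl groups. O2 is bonded to C6 alone. The product is a boron enolate. Here O2 has two neighbours, standing as a bridge between C6 and B8, and the neighbours of B8 are O2 and the two methyl carbons. C6-O2 drops to a single bond, and C4-C6 rises to a double bond. C4 now has three neighbours, its two hydrogens and C6, and forms the terminal methylene end of that double bond. C6 is the inner carbon of the same double bond, with O2 and the fluorinated ring as its other two neighbours. Reaction energies are differences between the reactant and the product, each at its lowest located minimum; both levels are run on one set of geometries, from B3LYP-D3(BJ)/def2-SVP; all energies are electronic energies in the gas phase. This step's reaction energy is -17.3 kcal/mol at M06-2X/def2-TZVP and -14.6 kcal/mol at ωB97M-V/def2-TZVP, a shift of +2.7 kcal/mol. Among the 68 steps counted for this class, shifts run from +2.5 kcal/mol to +3.6 kcal/mol in eight cases of ten, with a median of +2.8 kcal/mol; this step, one of those counted, lies inside that span. For a further step in this class, the reaction energy at ωB97M-V/def2-TZVP is estimated as the one at M06-2X/def2-TZVP plus 2.8 kcal/mol; the margin is 0.8 kcal/mol (how far the span above reaches from its median); that margin is on the change of level alone. On this step: -17.3 kcal/mol plus 2.8 kcal/mol gives -14.5 kcal/mol; at ωB97M-V/def2-TZVP the calculation gives -14.6 kcal/mol; 0.1 kcal/mol apart, inside the margin.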